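The step as drawn is `C[CH2:6][S:7][S@:1](c1cc(F)cc(F)c1)=[O:9]>>C[CH:6]=[S:7].Fc1cc(F)cc([S:1][OH:9])c1`. On the left, C6 carries a methyl group and the hydrogen H6, and it is bonded to S7. S7 is bonded in turn to S1. S1 carries the oxygen O9 and a phenyl ring with fluorine at both positions meta to the sulfur.

Which bonds have to change? On the right, C6 and S7 stand in `C[CH:6]=[S:7]`, while S1, O9 and H6 stand in `[OH:9][S:1]c1cc(F)cc(F)c1`. So H6-O9 forms, H6-C6 breaks and S7-S1 breaks. C6-S7 rises to a double bond, and S1-O9 drops to a single bond. The step drawn here, read from left to right, is a syn elimination of a thiosulfinate over five centres, giving a thiocarbonyl compound and a sulfenic acid.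

Where were the structures found? The saddle point and the minima on both sides were optimised at B3LYP-D3(BJ)/def2-SVP, and every other level here is a single point on those structures.

That leaves three questions. How high is the barrier at each level? What reaction energy does each level give? And how far does each of the other two barriers stand from the barrier at the level of the geometry?

Take the barrier at the level of the geometry. For the energies, unless something else is named, barriers are counted from the reactant at its lowest located minimum and given in electronic energy, in the gas phase, at B3LYP-D3(BJ)/def2-SVP. The reactant has to pass a barrier of 17.4 kcal/mol at B3LYP-D3(BJ)/def2-SVP in the gas phase, in electronic energy, above the reactant at its lowest located minimum to reach this saddle point.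

The next level, on the same structures, gives a barrier of 21.8 kcal/mol at M06-2X/6-311+G(d,p)//B3LYP-D3(BJ)/def2-SVP in the gas phase, in electronic energy, above the reactant at its lowest located minimum. The remaining level gives a barrier of 26.0 kcal/mol at PBE0-D3(BJ)/def2-TZVP//B3LYP-D3(BJ)/def2-SVP in the gas phase, in electronic energy, above the reactant at its lowest located minimum.

What of the two ends of the path, with the thiocarbonyl compound and the sulfenic acid as separate molecules? The calculation places a 14.4 kcal/mol reaction energy at B3LYP-D3(BJ)/def2-SVP in the gas phase, in electronic energy, between the separate, relaxed molecules of the two sides between them and the reactant. In the same order of levels, the next entry is an 8.8 kcal/mol reaction energy at M06-2X/6-311+G(d,p)//B3LYP-D3(BJ)/def2-SVP in the gas phase, in electronic energy, between the separate, relaxed molecules of the two sides. The series closes with a 25.0 kcal/mol reaction energy at PBE0-D3(BJ)/def2-TZVP//B3LYP-D3(BJ)/def2-SVP in the gas phase, in electronic energy, between the separate, relaxed molecules of the two sides.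

How far, then, does each barrier stand from the barrier at the level of the geometry? Keeping the same order of levels, with B3LYP-D3(BJ)/def2-SVP as the reference, M06-2X/6-311+G(d,p)//B3LYP-D3(BJ)/def2-SVP gives a barrier, counted from the reactant at its lowest located minimum, that is 4.4 kcal/mol higher, in electronic energy in the gas phase. For the remaining level, with B3LYP-D3(BJ)/def2-SVP as the reference, PBE0-D3(BJ)/def2-TZVP//B3LYP-D3(BJ)/def2-SVP gives a barrier, counted from the reactant at its lowest located minimum, that is 8.6 kcal/mol higher, in electronic energy in the gas phase. Outside that comparison, ωB97M-V/def2-TZVP, which benchmarks usually find more accurate, gives this step a barrier of 29.2 kcal/mol and a reaction energy of +19.2 kcal/mol on the same geometries.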